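What happens to the barrier of a silyl shift from nitrogen to oxygen when the hydrogen on the carbonyl carbon gives way to an isopropyl group?

Here is the isopropyl case as drawn: `CC(C)[C:7](=[O:6])[N:9](C)[Si:2](C)(C)C>>CC(C)/[C:7]([O:6][Si:2](C)(C)C)=[N:9]\C`. The hydrogen case makes the same move: `C[N:9]([CH:7]=[O:6])[Si:2](C)(C)C>>C/[N:9]=[CH:7]/[O:6][Si:2](C)(C)C`. In each, the trimethylsilyl group starts on N9 and ends on O6. Si2-O6 forms and Si2-N9 breaks, while N9-C7 rises to a double bond and C7-O6 drops to a single bond.

One thing differs between the two: the group on C7. That atom gains no bond to silicon and loses none. It sits next to the two atoms that do, O6 and N9. A chemist planning this swap has a few questions. Does the group on C7 change the height of the barrier? Does silicon stand at a different place between N9 and O6 at the transition state? What happens to the charge on the oxygen that receives it? Where does the step end?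

For the energies, the level is ωB97M-V/def2-TZVP//B3LYP-D3(BJ)/def2-SVP in the gas phase and the energies are given in electronic energy, unless something else is named; a barrier is counted from the reactant at its lowest located minimum. On the barrier, the calculation finds that going from the hydrogen member to the isopropyl member lowers the barrier in electronic energy above the reactant at its lowest located minimum at ωB97M-V/def2-TZVP//B3LYP-D3(BJ)/def2-SVP in the gas phase by 3.8 kcal/mol, from 18.8 kcal/mol to 15.0 kcal/mol.

Now to the transition state of each member. The group stands on C7, and silicon is bridging the two neighbours of that atom. The new Si2-O6 contact comes up for inspection, then the old Si2-N9 bond, then the charges. By bond order is meant the Wiberg bond order in the IAO basis, by charge the IAO charge, at B3LYP-D3(BJ)/def2-SVP. Setting the two optimised structures side by side, the two members are about the same in the Si2-O6 distance, the Si2-N9 distance, the charge on Si2 and the charge on N9, all at the transition state.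

O6 is the atom that takes silicon, and it is bonded directly to C7, the atom carrying the group. What charge does it hold at the saddle point? The hydrogen member has O6 with a charge of -0.52 e at the transition state of the hydrogen member. The isopropyl member has O6 with a charge of -0.54 e at the transition state of the isopropyl member.

And where along the path does each saddle point sit? The transition state is central in both members.

Where does the step end, once silicon has settled on oxygen? The reaction energy in electronic energy between the separate, relaxed molecules of the two sides at ωB97M-V/def2-TZVP//B3LYP-D3(BJ)/def2-SVP in the gas phase for the hydrogen member, 1.6 kcal/mol, and that for the isopropyl member, 2.5 kcal/mol, are about the same.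

One more pair of barriers comes from the structure optimisation itself: the barrier in electronic energy above the reactant at its lowest located minimum at B3LYP-D3(BJ)/def2-SVP in the gas phase for the hydrogen member, 21.4 kcal/mol, is higher than that for the isopropyl member, 17.0 kcal/mol.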